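`COC[SiH2:2][CH2:5][C:9]#[N:3]`

Look at silicon first. Si2 carries two hydrogens and a methoxymethyl group, and its fourth bond goes to the methylene carbon C5. C5 sits next to the cyano group, whose carbon C9 is triple-bonded to N3. The step as drawn is `COC[SiH2:2][CH2:5][C:9]#[N:3]>>COC[SiH2:2][N:3]=[C:9]=[CH2:5]`. As drawn, from left to right, this step is a 1,3 shift of silicon from carbon to nitrogen in alpha-silyl nitriles. The new bond is Si2-N3, and Si2-C5 is lost. C5-C9 rises to a double bond and C9-N3 drops to a double bond, which leaves C9 with two double bonds.

The forecaster pictured silicon bridging C5 and N3 with no outside reagent. The forecaster reasoned that silicon can widen its coordination and that the nitrogen lone pair offers a ready landing site. It reasoned that the small ring and the bent nitrile angle would cost real energy, and that homolysis of the silicon-carbon bond would cost more. The forecaster judged a silicon-nitrogen bond stronger than a silicon-carbon bond. It reasoned that losing the nitrile triple bond would work the other way. It concluded that the product should lie above the reactant.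

Now for the climb itself. What follows is electronic energy at ωB97M-V/def2-TZVP on geometries from B3LYP-D3(BJ)/def2-SVP in the gas phase, with each barrier counted from the reactant at its lowest located minimum, wherever nothing else is named. The calculation finds a 53.6 kcal/mol barrier above the reactant at its lowest located minimum, in electronic energy at ωB97M-V/def2-TZVP//B3LYP-D3(BJ)/def2-SVP in the gas phase. On the height of that climb, the blind forecast of 38.0 kcal/mol for the barrier in electronic energy above the reactant at its lowest located minimum at ωB97M-V/def2-TZVP//B3LYP-D3(BJ)/def2-SVP in the gas phase turned out 15.6 kcal/mol too low.

Electronic energy is only one way of quoting this saddle point. With zero-point energy the count stands at a 51.9 kcal/mol barrier above the reactant at its lowest located minimum, in electronic energy with zero-point energy at ωB97M-V/def2-TZVP//B3LYP-D3(BJ)/def2-SVP in the gas phase. The enthalpy of activation is the heat content of the saddle point minus that of the reactant, with vibrational and thermal energy included. That count comes to a 51.8 kcal/mol barrier above the reactant at its lowest located minimum, in enthalpy at ωB97M-V/def2-TZVP//B3LYP-D3(BJ)/def2-SVP in the gas phase. Free energy is next, at a 52.5 kcal/mol barrier above the reactant at its lowest located minimum, in free energy (harmonic, 1 atm) at ωB97M-V/def2-TZVP//B3LYP-D3(BJ)/def2-SVP in the gas phase. Grimme's handling of the low modes gives a 52.4 kcal/mol barrier above the reactant at its lowest located minimum, in free energy (low modes after Grimme, 1 atm) at ωB97M-V/def2-TZVP//B3LYP-D3(BJ)/def2-SVP in the gas phase. Switching the standard state leaves us with a 52.5 kcal/mol barrier above the reactant at its lowest located minimum, in free energy (harmonic, 1 M) at ωB97M-V/def2-TZVP//B3LYP-D3(BJ)/def2-SVP in the gas phase. The low-mode version of that stands at a 52.4 kcal/mol barrier above the reactant at its lowest located minimum, in free energy (low modes after Grimme, 1 M) at ωB97M-V/def2-TZVP//B3LYP-D3(BJ)/def2-SVP in the gas phase.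

There is also the question of where the count begins. The reactant at its lowest located minimum is one start, and the minimum at the reactant end of the path is another. From that second start the calculation has a 50.0 kcal/mol barrier above the minimum at the reactant end of the path, in electronic energy at ωB97M-V/def2-TZVP//B3LYP-D3(BJ)/def2-SVP in the gas phase.

Last comes where the step leads. The path closes with a reaction energy of 9.6 kcal/mol between the minima at the two ends of the path, in electronic energy at ωB97M-V/def2-TZVP//B3LYP-D3(BJ)/def2-SVP in the gas phase. Beside it stands a reaction energy of 8.1 kcal/mol between the minima at the two ends of the path, in electronic energy at B3LYP-D3(BJ)/def2-SVP in the gas phase. The calculation also has a reaction energy of 11.2 kcal/mol between the reactant and the product, each at its lowest located minimum, in electronic energy at ωB97M-V/def2-TZVP//B3LYP-D3(BJ)/def2-SVP in the gas phase. The blind forecast of 6.0 kcal/mol for the reaction energy in electronic energy between the reactant and the product, each at its lowest located minimum at ωB97M-V/def2-TZVP//B3LYP-D3(BJ)/def2-SVP in the gas phase turned out 5.2 kcal/mol too low.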